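At the transition state of this step, how far does the silyl group stand from the ring carbon it leaves and from the ring carbon it reaches? Let us put the step on the board: `CC(C)O[C:8]1=[CH:6][CH:5]=[CH:2][C@@H:3]1[SiH3:1]>>CC(C)O[C:8]1=[CH:3][C@@H:2]([SiH3:1])[CH:5]=[CH:6]1`.

The step drawn here, read from left to right, is a [1,5]-sigmatropic shift of a silyl group around a cyclopentadiene ring.

We start with what the drawing tells us. The left-hand structure is a five-membered carbon ring with two ring double bonds. Si1 is bonded to C3, which also bears a hydrogen. C3 has two ring neighbours: C2, which bears a hydrogen, and C8, which carries the isopropoxy group. Comparing the two sides, we see that Si1-C2 forms and Si1-C3 breaks. In the ring, C3-C8 and C5-C6 each rise to a double bond, while C6-C8 and C2-C5 each drop to a single bond.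

Bond orders are Wiberg bond orders in the IAO basis and charges are IAO charges, at B3LYP-D3(BJ)/def2-SVP. So we have our questions. How long are the two silicon-carbon contacts at the transition state, how far has each bond come, and where does that point lie between reactant and product?

The drawn reactant has Si1-C3 measuring 1.91 Å at the reactant end of the path. Our opening question has its answer in the optimised structure, which has Si1-C2 at 2.12 Å and Si1-C3 at 2.14 Å at the transition state. The bond orders there are Si1-C2 with a bond order of 0.45 and Si1-C3 with a bond order of 0.43. Si1-C2 has made 53% of its change in bond order, and Si1-C3 has made 50% of its change in bond order. On average the two forming and breaking bonds stand at 52% of their change in bond order, and this is a central transition state. Along the path the bonds change in one stage.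

What is happening in the ring meanwhile? Around C8 we find C3-C8 with a bond order of 1.29 at the transition state and C6-C8 with a bond order of 1.37. The opposite pair shows C5-C6 with a bond order of 1.44 and C2-C5 with a bond order of 1.34.

How does charge move between the two carbons that exchange the silyl group? C3 carries -0.37 e on C3 at the reactant end of the path and then -0.29 e on C3 at the transition state. C2 carries -0.19 e on C2 at the reactant end of the path and then -0.27 e on C2 at the transition state.

Now we can ask about energy: how high is the climb, and where does the step end? What follows is electronic energy at ωB97M-V/def2-TZVP on geometries from B3LYP-D3(BJ)/def2-SVP in the gas phase, with each barrier counted from the reactant at its lowest located minimum, wherever nothing else is named. The calculation gives a 15.3 kcal/mol barrier at ωB97M-V/def2-TZVP//B3LYP-D3(BJ)/def2-SVP in the gas phase, in electronic energy, above the reactant at its lowest located minimum. The step closes with a 0.0 kcal/mol reaction energy at ωB97M-V/def2-TZVP//B3LYP-D3(BJ)/def2-SVP in the gas phase, in electronic energy, between the reactant and the product, each at its lowest located minimum.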